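Let us begin with what the drawing shows. The diene `C[C:6]1=[CH:2][CH:8]=[CH:5]C1` is a five-membered ring, and its two diene ends are C6 and C5. C6 carries a methyl group, while C5 has a hydrogen and sits beside the ring methylene. The partner `[CH2:9]=[CH:3]C=O` has an aldehyde group on C3, and C9 is its methylene end. Two bonds form, C6-C3 and C5-C9. C2-C8 rises to a double bond, and C6-C2, C8-C5 and C3-C9 each drop to a single bond. The product `C[C@@:6]12[CH:2]=[CH:8][C@@H:5]([CH2:9][C@H:3]1C=O)C2` is bicyclic, with the methyl group on the bridgehead C6 and the aldehyde group on the neighbouring C3. At the saddle point the reacting atoms form a ring of six atoms, in the endo shape, with the aldehyde's carbonyl group s-cis to the C3-C9 double bond.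

Before we write any energy on the board, what would one say from the structures alone? The forecaster reasoned that the aldehyde group makes the alkene a good acceptor and that the methyl group makes the diene a slightly stronger donor. It reasoned that a ring-locked diene should pay nothing to reach its reactive form. For the reaction energy, the forecaster argued that trading two pi bonds for two sigma bonds should release much energy, and that the bicyclic frame would take some of it back.

Now we need a convention: energies are given in electronic energy at ωB97M-V/def2-TZVP//B3LYP-D3(BJ)/def2-SVP in the gas phase, unless something else is named, and a barrier is counted from the separated molecules. For the climb to the saddle point we get a barrier of 11.5 kcal/mol in electronic energy above the separated molecules at ωB97M-V/def2-TZVP//B3LYP-D3(BJ)/def2-SVP in the gas phase. The blind forecast of 15.0 kcal/mol for the barrier in electronic energy above the separated molecules at ωB97M-V/def2-TZVP//B3LYP-D3(BJ)/def2-SVP in the gas phase lies 3.5 kcal/mol over the calculated value. On the other side of the hill the product gives us a -28.2 kcal/mol reaction energy in electronic energy between the separate, relaxed molecules of the two sides at ωB97M-V/def2-TZVP//B3LYP-D3(BJ)/def2-SVP in the gas phase. As for that drop, the blind forecast of -31.0 kcal/mol for the reaction energy in electronic energy between the separate, relaxed molecules of the two sides at ωB97M-V/def2-TZVP//B3LYP-D3(BJ)/def2-SVP in the gas phase lies 2.8 kcal/mol under the calculated value.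

The same saddle point carries other numbers as well: keeping the structures of the saddle point and of the minima on both sides as B3LYP-D3(BJ)/def2-SVP gave them, the barrier in electronic energy above the separated molecules in the gas phase is 5.2 kcal/mol at B3LYP-D3(BJ)/def2-SVP, 14.5 kcal/mol at B3LYP/6-31G(d), 5.9 kcal/mol at PBE0-D3(BJ)/def2-TZVP, 9.0 kcal/mol at ωB97X-D/def2-SVP and 11.5 kcal/mol at ωB97M-V/def2-TZVP. We take the shifts one at a time. In electronic energy in the gas phase, the change from B3LYP-D3(BJ)/def2-SVP to B3LYP/6-31G(d)//B3LYP-D3(BJ)/def2-SVP raises the barrier, counted from the separated molecules, by 9.3 kcal/mol. In electronic energy in the gas phase, the change from B3LYP-D3(BJ)/def2-SVP to ωB97X-D/def2-SVP//B3LYP-D3(BJ)/def2-SVP raises the barrier, counted from the separated molecules, by 3.8 kcal/mol. In electronic energy in the gas phase, the change from B3LYP-D3(BJ)/def2-SVP to PBE0-D3(BJ)/def2-TZVP//B3LYP-D3(BJ)/def2-SVP moves the barrier, counted from the separated molecules, by 0.7 kcal/mol, which counts as about the same.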